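`FC(F)(F)[C:1]([CH:9]=[CH2:3])=[CH2:8].CN(C)C(=O)[CH:6]=[CH2:2]`

What happens to this ring-forming reaction when the dimethylcarbamoyl group on C6 is replaced by a nitro group?

Start with the ring of six reacting atoms: C1, C9, C3, C2, C6 and C8. Four of them belong to the diene `FC(F)(F)[C:1]([CH:9]=[CH2:3])=[CH2:8]`, which carries a trifluoromethyl group on C1. The other two belong to the partner, `CN(C)C(=O)[CH:6]=[CH2:2]` in the dimethylcarbamoyl member and `O=[N+]([O-])[CH:6]=[CH2:2]` in the nitro member. Two bonds form, C3-C2 and C8-C6. C9-C1 rises to a double bond, while C3-C9, C1-C8 and C2-C6 each drop to a single bond.

The change sits directly on C6, an atom that gains a bond in this step. The new bond there is C8-C6. C2, the other carbon of the same partner, receives the second new bond, C3-C2. The diene is identical in both members. That leaves several open questions. Does the barrier respond to the swap, and in which direction? Does the bond at C6 look different at the transition state? Does C3-C2 respond as well? Where does each reaction end?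

Begin with the barrier. Unless something else is named, an energy here is an electronic energy at ωB97M-V/def2-TZVP on geometries from B3LYP-D3(BJ)/def2-SVP in the gas phase, and a barrier is counted from the separated molecules. In the calculation, from the dimethylcarbamoyl member to the nitro member the barrier in electronic energy above the separated molecules at ωB97M-V/def2-TZVP//B3LYP-D3(BJ)/def2-SVP in the gas phase goes up by 1.2 kcal/mol, from 13.2 kcal/mol to 14.4 kcal/mol.

Now look inside each transition state. The bond at the changed atom is C8-C6, and the other new bond is C3-C2. C8-C6 at the transition state of the dimethylcarbamoyl member, 2.39 Å, is longer than C3-C2, 2.15 Å. With the nitro group in place, C8-C6 at the transition state of the nitro member, 2.39 Å, is longer than C3-C2, 2.16 Å.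

How much of the change in bonding has happened at this point, and how evenly is it shared? The bond orders are of Wiberg's kind, in the IAO basis, at B3LYP-D3(BJ)/def2-SVP. The two members are about the same in the C3-C2 distance, the C8-C6 distance, the mean share of their change in bond order that the two forming bonds have made and the synchronicity, all at the transition state. As for the position along the path, the transition state is early in both members.

Where does each step end? Both products have the new ring closed, and the calculation finds that the reaction energy in electronic energy between the separate, relaxed molecules of the two sides at ωB97M-V/def2-TZVP//B3LYP-D3(BJ)/def2-SVP in the gas phase for the dimethylcarbamoyl member, -50.7 kcal/mol, is higher than that for the nitro member, -53.4 kcal/mol.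

How much does the comparison of barriers hang on the level of theory? Read the same two saddle points at the level of the geometries, where the barrier in electronic energy above the separated molecules at B3LYP-D3(BJ)/def2-SVP in the gas phase for the dimethylcarbamoyl member, 6.8 kcal/mol, and that for the nitro member, 7.5 kcal/mol, are about the same.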